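I start with the drawing: `COc1cccc([S@@:9](=[O:3])[S:4][CH3:1])c1>>COc1cccc([S:9][OH:3])c1.[S:4]=[CH2:1]`. S9 carries three things: the aryl ring, O3 and S4. The ring also has a methoxy group, meta to S9. O3 is double-bonded to S9. S4 links S9 to the methyl carbon C1, and H1 is one of the methyl hydrogens. That is my inventory. Now I commit to the changes. H1 moves from C1 to O3. H1-O3 forms. H1-C1 breaks. S4-S9 breaks. C1-S4 rises to a double bond, and O3-S9 drops to a single bond. One side is a single molecule, and the other side is two. 

The step drawn here, read from left to right, is a syn elimination of a thiosulfinate over five centres, giving a thiocarbonyl compound and a sulfenic acid.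

What would the structures alone lead someone to say? The forecaster thought the S4-S9 bond weak enough that stretching it would cost little. It reasoned that the long bonds to sulfur would make the cyclic arrangement forgiving. The hydrogen on an unactivated methyl carbon should be a poor acid, and the weak carbon-sulfur pi bond should give little help. The forecaster argued that two stable single bonds and a strong sulfinyl bond would be a poor trade for a weak unconjugated pi bond and a hydroxyl group on sulfenic sulfur. It expected the fragmentation to be clearly uphill in electronic energy.

I need an energy now. What follows is electronic energy at ωB97M-V/def2-TZVP on geometries from B3LYP-D3(BJ)/def2-SVP in the gas phase, with each barrier counted from the reactant at its lowest located minimum, wherever nothing else is named. How high is the saddle point? The calculation gives a barrier that comes to 29.9 kcal/mol above the reactant at its lowest located minimum, in electronic energy at ωB97M-V/def2-TZVP//B3LYP-D3(BJ)/def2-SVP in the gas phase. The blind forecast of 27.0 kcal/mol for the barrier in electronic energy above the reactant at its lowest located minimum at ωB97M-V/def2-TZVP//B3LYP-D3(BJ)/def2-SVP in the gas phase proved 2.9 kcal/mol too low.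

Now I go through the kinds of energy, one at a time. I take the zero-point term and get a barrier that comes to 26.5 kcal/mol above the reactant at its lowest located minimum, in electronic energy with zero-point energy at ωB97M-V/def2-TZVP//B3LYP-D3(BJ)/def2-SVP in the gas phase. Enthalpy brings me to a barrier that comes to 26.1 kcal/mol above the reactant at its lowest located minimum, in enthalpy at ωB97M-V/def2-TZVP//B3LYP-D3(BJ)/def2-SVP in the gas phase. Free energy brings me to a barrier that comes to 26.9 kcal/mol above the reactant at its lowest located minimum, in free energy (harmonic, 1 atm) at ωB97M-V/def2-TZVP//B3LYP-D3(BJ)/def2-SVP in the gas phase. Then the low modes: I write down a barrier that comes to 26.9 kcal/mol above the reactant at its lowest located minimum, in free energy (low modes after Grimme, 1 atm) at ωB97M-V/def2-TZVP//B3LYP-D3(BJ)/def2-SVP in the gas phase. The standard state of a free energy fixes the concentration at which each dissolved species is counted, a set molarity for a solute in place of a set pressure for a gas. The molar convention gives a barrier that comes to 26.9 kcal/mol above the reactant at its lowest located minimum, in free energy (harmonic, 1 M) at ωB97M-V/def2-TZVP//B3LYP-D3(BJ)/def2-SVP in the gas phase. Its partner is a barrier that comes to 26.9 kcal/mol above the reactant at its lowest located minimum, in free energy (low modes after Grimme, 1 M) at ωB97M-V/def2-TZVP//B3LYP-D3(BJ)/def2-SVP in the gas phase.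

Where does the count begin? The path has a reactant end of its own, and there I note a barrier that comes to 29.9 kcal/mol above the minimum at the reactant end of the path, in electronic energy at ωB97M-V/def2-TZVP//B3LYP-D3(BJ)/def2-SVP in the gas phase.

Last question: where does the step lead? The step shows a 13.5 kcal/mol reaction energy between the minima at the two ends of the path, in electronic energy at B3LYP-D3(BJ)/def2-SVP in the gas phase. I then have a 23.6 kcal/mol reaction energy between the minima at the two ends of the path, in electronic energy at ωB97M-V/def2-TZVP//B3LYP-D3(BJ)/def2-SVP in the gas phase. I finish with a 26.8 kcal/mol reaction energy between the separate, relaxed molecules of the two sides, in electronic energy at ωB97M-V/def2-TZVP//B3LYP-D3(BJ)/def2-SVP in the gas phase. The blind forecast of 17.0 kcal/mol for the reaction energy in electronic energy between the separate, relaxed molecules of the two sides at ωB97M-V/def2-TZVP//B3LYP-D3(BJ)/def2-SVP in the gas phase proved 9.8 kcal/mol too low.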